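`C[CH:2](C)[CH2:1][C:3]([NH:5][c:4]1ncc(-c2cccc(Cl)c2)c(-c2ccccc2)n1)=[O:7]`

From the branched end of the drawing, two methyl groups sit on C2, C2 is bonded to the methylene carbon C1, and C1 is bonded to the carbonyl carbon C3, which carries O7. C3 is bonded to N5, which carries H5 and the pyrimidine carbon C4. C4 lies between the ring nitrogens, and the far side of the ring bears a phenyl group and, on the adjacent carbon, a chlorophenyl group. The walk ends at C3-N5, the moving part. What happens here is a turn about the bond from carbon to nitrogen of an N-aryl amide. The side of O7 is held by C4 before the turn and by H5 after the turn. OrbMol v2 (a neural network potential) gave both energies and geometries.

The forecaster worked from the drawing, the kind of step and a note on the starting form, and had no number. It reasoned that C4 began on the oxygen side, the customary form of a secondary amide, but that the ring nitrogens beside C4 forced a lone pair to face O7, which cost this form its usual advantage, with only a little relief from turning the ring. At the end it placed the ring beside C1 and H5 facing O7, and it judged the contact with the branched chain mild, as C2 could turn away and a ring nitrogen could even take a weak contact from a methylene hydrogen. Such an end form normally lay some way above the start, but the repulsion in the start cancelled most of that gap, and the forecaster settled on near equality, with the end very slightly higher. It put the barrier well below that of a plain secondary amide, as the electron-poor pyrimidine already competed for the nitrogen lone pair in the minimum and could take that pair fully at the transition state, where the carbonyl stood perpendicular. The repulsion in the start, it reasoned, trimmed the climb further. It also pictured C3-N5 stretching at the saddle point as the bond gave up its double-bond character.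

The calculation follows the bond through all three points. OrbMol v2 was trained to match ωB97M-V with def2-TZVPD. At the transition state C3-N5 stands at 1.45 Å; it is 1.39 Å before the turn and 1.39 Å after the turn. The forecast of 1.44 Å for the axis at the saddle point ended up 0.01 Å too short. The torsion O7-C3-N5-H5 runs from about -165° through 85° in the transition state to about 0°. At the transition state the dihedral angle O7-C3-N5-C4 comes to -59°; it is about 0° before the turn and about -175° after the turn. The total of the bond angles around N5 reads about 350° at the saddle, against 359° before the turn and 360° after the turn. At the saddle point C3-C1 measures 1.50 Å; it is 1.52 Å before the turn and 1.51 Å after the turn. The torsion C2-C1-C3-O7 is about 20° before the turn, 10° at the saddle point and about 75° after the turn, and a turn about C1-C3 comes with the motion.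

The energies complete the profile. The scale is gas-phase electronic energy, from the starting minimum. The calculation yields a climb of 8.7 kcal/mol to the saddle point. One initial conformer underlies the barrier. On the barrier the forecaster gave 13.5 kcal/mol, which is 4.8 kcal/mol too high. The end lies 2.5 kcal/mol below the start. The guess for end minus start, 0.5 kcal/mol, lay 3.0 kcal/mol too high. The profile also holds a return barrier of 11.2 kcal/mol. Only one of the two paths over the top was followed.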